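`C/[C:3](CC#N)=[S+:5]\[O-:1].c1coc([C:4]#[CH:6])n1>>C[C@:3]1(CC#N)[S:5][O:1][CH:6]=[C:4]1c1ncco1`

`C/[C:3](C1CC1)=[S+:5]\[O-:1].c1coc([C:4]#[CH:6])n1>>C[C@@:3]1(C2CC2)[S:5][O:1][CH:6]=[C:4]1c1ncco1`

The pair shown is made of two reactions of a single class: from left to right as drawn, a 1,3-dipolar cycloaddition of a sulfine (a thiocarbonyl oxide) to an alkyne each time.

Both the cyanomethyl member and the cyclopropyl member start from one alkyne, with an oxazole ring on C4 and a lone hydrogen on the end carbon, C6. The other molecule on the left-hand side is a sulfine in each case: C3 is double-bonded to S5, and S5 carries O1. As drawn, S5 has a positive charge and O1 a negative one. C3 bears a methyl group and one other group. The right-hand side of each reaction is a single molecule, a ring of five atoms running C3, S5, O1, C6, C4 and back to C3, with both charges gone. Two bonds are new: C3-C4 and O1-C6. C3-S5 drops to a single bond. C4-C6 is a triple bond on the left and a double bond on the right. Each of these two still joins its atoms. The one group that changes is the other group on C3: cyanomethyl in the cyanomethyl member, cyclopropyl in the cyclopropyl member. It sits directly on C3 on both sides, an atom whose bonds change: on the left the sulfine carbon, on the right the ring carbon bonded to C4.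

For both members the reaction energy is taken between the separate, relaxed molecules of the two sides, right-hand side less left-hand side; structures are not part of the comparison: reactants and products are the gas-phase ones in both media; a difference of 1.0 kcal/mol or less is too close to call; above that, the lower reaction energy is the more negative or less positive one; what is compared throughout is the electronic reaction energy at B3LYP-D3(BJ)/def2-SVP. The cyanomethyl member has a reaction energy of -69.6 kcal/mol in the gas phase, the cyclopropyl member one of -67.5 kcal/mol; the difference comes to 2.1 kcal/mol, and the lower value belongs to the cyanomethyl member. The cyanomethyl member's reaction energy in a conductor-like polarizable continuum model of toluene amounts to -66.1 kcal/mol, the cyclopropyl member's to -64.0 kcal/mol; the two differ by 2.1 kcal/mol, with the cyanomethyl member the lower. The difference, the cyclopropyl member's reaction energy less the cyanomethyl member's, is itself a reaction energy: that of a formal exchange, the cyclopropyl member's reaction run forwards and the cyanomethyl member's run backwards. From the gas phase to the conductor-like model of toluene, +3.5 kcal/mol is the shift of the cyanomethyl member's reaction energy and +3.5 kcal/mol that of the cyclopropyl member's: the difference stays at +2.1 kcal/mol, the same to the tenth. From 461 reactions of this class 566 pairs were formed and counted: 0.3 kcal/mol is the median size of a difference's change, 2.5 kcal/mol that of a reaction energy's shift; in eight pairs out of ten the change is 0.5 kcal/mol or less; 435 pairs can be ranked in the gas phase, and in the conductor-like model of toluene the ranking is unchanged in 422, reversed in none and lost, as too close, in 13; this pair was itself counted. Given a further pair from this class, take the difference as it stands in the gas phase and use that value in the conductor-like model of toluene: eight pairs out of ten stay within 0.5 kcal/mol; in 422 of the 435 ranked pairs the lower member stays the same; for a single reaction energy the median shift is 2.5 kcal/mol, two times the difference's 0.3 kcal/mol or more; the 0.5 kcal/mol reflects how the differences scatter, not how accurate the continuum model is. In this pair the difference is the same to the tenth at both settings, within the rule's 0.5 kcal/mol; and the cyanomethyl member keeps the lower reaction energy from the gas phase to the conductor-like model of toluene.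

How often such an estimate holds was counted on some computed cases of the class; for further cases it may hold less often.

Oxidised sulfur needs a larger basis than def2-SVP. With the geometries unchanged, a better level, ωB97M-V/def2-TZVP, gives gas-phase reaction energies of -57.6 kcal/mol for the cyanomethyl member and -55.7 kcal/mol for the cyclopropyl member.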